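The case under discussion is `O=C[C@@H:9]1[CH:6]=[N:1][CH2:8]1>>O=C/[CH:9]=[CH:6]\[N:1]=[CH2:8]`. As drawn, the reactant is a four-membered ring of C9, C6, N1 and C8. C9 carries the formyl group and one hydrogen, C6 carries one hydrogen and a double bond to N1, and C8 is a methylene carbon. C9 is thus the one ring carbon that bears a group other than hydrogen. C8 stands between N1 and C9, and C9 stands between C8 and C6, so the formyl group sits next to the carbon end of the ring's double bond.

The product has no ring. Its chain runs from the formyl group through C9, C6 and N1 to the methylene end at C8. Comparing the two drawings gives the bond changes directly. C9-C8 breaks, and the ring is lost with it. In the same step, C9-C6 rises to a double bond, N1-C8 rises to a double bond, and C6-N1 drops to a single bond. Every atom pair joined in the product is already joined in the reactant, and no new connection appears. C8 begins as a ring methylene bonded to C9 and N1, and it ends as a terminal methylene bonded to N1 alone. No hydrogen changes its place: C9 and C6 carry one each on both sides, and C8 carries two.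

The reactant as drawn has two double bonds, the one in the formyl group and the one in the ring. The product has three, separated by single bonds: the carbon-oxygen double bond of the formyl group, then the double bond at C9 and C6, then the one at N1 and C8. None of the bond changes lies within the formyl group. C9 is a stereocentre in the reactant as drawn, whereas in the product it is a doubly bonded carbon. The product is drawn with the formyl group and N1 on the same side of the double bond at C9 and C6. The saddle point between these two structures has the formyl group turned s-trans to the forming double bond at C9 and C6.

How high is the barrier to this ring opening?

Each number in a solvent rests on single points at the gas-phase geometries, in electronic energy at B3LYP-D3(BJ)/def2-SVP, and is set against the gas phase; the barrier is counted from the minimum at the reactant end of the path; up to 0.5 kcal/mol counts as about the same. The calculation gives this ring opening a barrier of 25.1 kcal/mol in the gas phase. In acetonitrile the conductor-like model lowers the barrier by 0.5 kcal/mol and SMD raises it by 0.7 kcal/mol: the first counts as about the same as in the gas phase. In toluene the conductor-like model lowers the barrier by 0.3 kcal/mol and SMD raises it by 0.5 kcal/mol: both count as about the same as in the gas phase. Between the two solvents in the conductor-like model the barrier differs by 0.2 kcal/mol, which counts as about the same. Charges are IAO charges. The labelled atoms are the ring atoms as drawn, C9 bearing the formyl group, C6, N1 and the methylene carbon C8; at them C9-C8 breaks, C9-C6 rises to a double bond, N1-C8 rises to a double bond, and C6-N1 drops to a single bond. Signs aside, the labelled atoms bear about as much charge at the transition state as at the reactant end of the path. Of every 100 steps computed alike whose labelled atoms bear about as much charge, signs aside, at the transition state, acetonitrile in the conductor-like model lowers the barrier in 51, leaves it about the same in 33 and raises it in 16: this step is one of the 33 with about the same barrier; in SMD acetonitrile raises this step's barrier.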